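A: How high is the barrier when an aryl ring swings past its neighbouring ring in these molecules?

B: Let us turn to the drawings before any figure. The step, each time, is a rotation about the bond between two aromatic rings, through the plane.

A: Where do the figures come from?

B: The source of geometries and energies is the neural network potential OrbMol v2.

A: Show me the first molecule.

B: `CNc1nc2[c:5]([c:3](-[c:1]3[cH:4]ccc[c:6]3[Cl:7])[n:2]1)CNC(=O)N2c1c(Cl)cccc1Cl` is compound P. The pyrimidine ring carries a methylamino group, and a six-membered cyclic urea with a dichlorophenyl group completes the core, while the chlorophenyl ring on C3 turns about C1-C3. Of the four atoms beside the axis of compound P, C4 bears a hydrogen, C6 bears a chlorine, N2 is bare and C5 belongs to a fused ring. At the saddle point C6 of compound P faces N2 and C4 faces C5. In the first minimum the twist of one ring against the other of compound P is about 70°, at the saddle point 5°, in the second minimum about 70°. At the transition state, where C6 of compound P meets N2, Cl7···N2 is down to 2.79 Å.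

A: And the second?

B: `Cc1cc(=O)oc2c3c(ccc12)OC[C@@H]1C[O:9][c:10]2c(c(C)[n:14][n:15]2-[c:12]2[c:8](Cl)ccc[cH:13]2)[C@H]31` is compound Q. A chlorophenyl ring hangs from N15 of a pyrazole ring, which carries a methyl group and belongs to a polycyclic frame with a coumarin at its far end, and the turning bond is N15-C12. Of the four atoms beside the axis of compound Q, N14 is bare, C10 belongs to a fused ring, C13 bears a hydrogen and C8 bears a chlorine. At the saddle point C10 of compound Q faces C13 and N14 faces C8. The angle between the two ring planes of compound Q goes from about 60° in the first minimum to 0° in the transition state and to about 55° in the second minimum. Where C10 of compound Q passes C13, the nearest approach is O9···H13 at 2.04 Å.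

A: And the third?

B: `COc1ccc(-c2sc3n[n:18][c:17](-[c:16]4[c:21](Cl)c(Cl)cc(Cl)[cH:23]4)[n:20]3[n:19]2)cc1` is compound R. A trichlorophenyl ring sits on C17 of a triazole ring fused to a thiadiazole ring, a methoxyphenyl group lies at the far end, and the turning bond is C17-C16. Around C17-C16 of compound R, N20 belongs to a fused ring, N18 is bare, C21 bears a chlorine and C23 bears a hydrogen. In the flat form of compound R N20 lines up with C23, and N18 with C21. The twist of one ring against the other of compound R goes from about 45° in the first minimum to 0° at the saddle point and to about 45° in the second minimum. Where N20 of compound R passes C23, N19···H23 closes to 2.18 Å in the transition structure.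

A: How do the barriers rank?

B: Counting starts at the starting form, with gas-phase electronic energy. The calculation yields a saddle point 14.8 kcal/mol above the start for compound P and an 8.9 kcal/mol barrier for compound Q. It also finds a 1.8 kcal/mol barrier for compound R. One starting conformer of each molecule was followed.

A: Give me the order in one line.

B: From the lowest barrier to the highest the order is compound R, compound Q, compound P.

A: Where do the paths end?

B: The end of compound P lies at 0.0 kcal/mol against the start, which counts as level, and the end of compound Q lies at 0.3 kcal/mol against the start, which counts as level. The end of compound R lies at 0.0 kcal/mol against the start, which counts as level. A single way over the top was located per molecule, and others may exist.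

A: What else sets these molecules apart?

B: These molecules differ in more than the groups next to the axis.

A: What was the calculation trained on?

B: The potential mimics ωB97M-V with def2-TZVPD.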